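Where does the barrier of the step `C/C=C\[NH:7][O:2][CH3:8]>>C/C=C\[N@@H+:7]([O-:2])[CH3:8]` lie in two kinds of calculation on one set of geometries, where does the step stand in its class, and what is to be allowed for on a next step of that class? The bond C8-N7 has to be made and the bond C8-O2 has to be broken. Sorted by what happens to the bonds, this step stands with steps that start from one molecule, from two public data sets, recomputed alike, in which likewise a carbon-nitrogen bond forms and a carbon-oxygen bond breaks. Membership goes by the changing bonds and by which of them share an atom, not by what else the molecule bears; the largest member has 10 non-hydrogen atoms. The reactant is an open chain of six non-hydrogen atoms and carries no formal charge. N7 bears one hydrogen, a propenyl group and O2. The double bond of the propenyl group is drawn cis, with its methyl group and N7 on the same side. O2 has two neighbours, N7 and C8. C8 is a methyl carbon, and O2 is its one non-hydrogen neighbour in the reactant. O2 and N7 are directly bonded, and C8 changes partner between these two neighbours. In the product, C8-N7 is the new bond. N7 now bears four groups and a formal positive charge, and it is drawn as a stereocentre. O2 now has N7 as its one neighbour and bears a formal negative charge. Counted from the minimum at the reactant end of the path: electronic energies, gas phase, geometries from B3LYP-D3(BJ)/def2-SVP throughout. At B3LYP-D3(BJ)/def2-SVP this step's barrier is 76.0 kcal/mol, at ωB97M-V/def2-TZVP 74.9 kcal/mol: a move by -1.1 kcal/mol. Its class, 120 steps computed alike, has a median of -0.6 kcal/mol for that change, with eight of ten from -2.1 kcal/mol to +3.6 kcal/mol: this step lies inside that span. The class's median move, -0.6 kcal/mol, is smaller than the allowance, so it is the allowance that counts; for a next step of this class computed alike, add the class's median to its barrier at B3LYP-D3(BJ)/def2-SVP and allow 4.2 kcal/mol either way for the barrier at ωB97M-V/def2-TZVP: of the steps counted, eight of ten or more bear that out. On this step itself the barrier at B3LYP-D3(BJ)/def2-SVP lies 1.1 kcal/mol from the one at ωB97M-V/def2-TZVP; the median added brings it to 75.4 kcal/mol, 0.5 kcal/mol away: within the allowance. The 120 steps counted include this step.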